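Which bonds change in this step, and how far does its barrier depend on the kind of calculation behind it? As drawn, `CC(C)(C)Oc1ccc(-[c:4]2[n:8][s:2][c:6](=O)[o:1]2)o1>>CC(C)(C)Oc1ccc([C:4]#[N+:8][S-:2])o1.O=[C:6]=[O:1]` has a furan ring on C4, joined through the furan carbon next to the furan oxygen, and a tert-butoxy group on the other carbon next to that oxygen. The step drawn here, read from left to right, is a loss of carbon dioxide from a 1,3,4-oxathiazol-2-one to a nitrile sulfide. The reactant is one molecule with two rings, the furan and a five-membered heterocycle, linked by one carbon-carbon bond. Going round the heterocycle from C4, the atoms are N8, S2, C6 and O1, and O1 is bonded back to C4. C4 has three neighbours: N8, O1 and the furan carbon. N8 has two, C4 and S2. S2 lies between N8 and C6. C6 is a carbonyl carbon: besides S2 and O1 it holds an oxygen outside the ring by a double bond. No atom of the heterocycle bears a hydrogen, and the tert-butoxy group stands on no atom of that ring. Two bonds break, C4-O1 and S2-C6, and no bond forms between atoms that were apart. C6-O1 rises to a double bond, which gives C6 two double bonds to oxygen in carbon dioxide. C4-N8, drawn as the double bond of the ring, is a triple bond in the open-chain product. There C4 bears only the furan carbon and N8, N8 carries a formal positive charge, and S2 is a terminal atom with a formal negative charge.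
The geometries come from B3LYP-D3(BJ)/def2-SVP; the barriers, electronic energies in the gas phase, count from the reactant at its lowest located minimum. -1.1 kcal/mol: by so much this step's barrier moves from B3LYP-D3(BJ)/def2-SVP, 32.1 kcal/mol, to B3LYP-D3(BJ)/def2-TZVP, 31.0 kcal/mol. For that change the class's median is -0.6 kcal/mol over 170 steps computed alike; eight of ten lie between -1.0 kcal/mol and -0.3 kcal/mol; this step lies under the lower end of that span. A next step of this class computed alike: its barrier at B3LYP-D3(BJ)/def2-SVP plus the class's median, give or take 0.4 kcal/mol, is what to expect at B3LYP-D3(BJ)/def2-TZVP: it held in eight of ten or more of these steps. For this step the sum did not come within the allowance: 31.5 kcal/mol, 0.5 kcal/mol from its barrier at B3LYP-D3(BJ)/def2-TZVP; without the median added the miss is 1.1 kcal/mol; this step is itself among the 170 steps counted.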